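The forecaster could see the drawn structures, the bonds that change, the level and the medium, and it saw no number of the calculation. The reaction as drawn is `c1(F)nc2c([n:4]ccn2)c(NC(C)(C)C)c1-c1c(F)cc(cc1F)F.[CH3:9][Br:3]>>c12c(c(-c3c(cc(cc3F)F)F)c(F)nc2ncc[n+:4]1[CH3:9])NC(C)(C)C.[Br-:3]`.

As drawn, the step is an SN2 attack on an alkyl halide by a pyridine-type nitrogen.

On the left stand the substrate and the bromomethane, two neutral molecules. The substrate has two fused six-membered rings with three ring nitrogens between them. One of those rings carries a tert-butylamino group, a trifluorophenyl group and a fluorine. N4 is the ring nitrogen that reacts, and C9 is the methyl carbon bonded to Br3. N4-C9 forms and C9-Br3 breaks. On the right, N4 carries the methyl group and a formal positive charge, and bromide is the anion.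

The forecaster reasoned that N4 would be a poor nucleophile, with the ring fluorine, the trifluorophenyl group and the two other ring nitrogens drawing density away. It expected the amino group to help somewhat through the ring. The forecaster mistakenly judged that being electron-poor would help the framework disperse the positive charge (electron withdrawal in fact makes a cation less stable), but it thought that this supposed help would not make up for the weak nucleophilicity. It argued that the cost of separating charge would have to be met almost entirely by the attraction between the two new ions. The forecaster expected a high barrier. It reasoned that C9-Br3 should be well stretched at the transition state, and that N4-C9 should be fairly short there while staying longer than in the product.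

Now the calculation. The origin of both geometries and energies is a neural network potential named OrbMol v2. Throughout, energies are gas-phase free energy (low modes after Grimme, at 298 K and 1 atm), measured from the partners' complex, where nothing else is named.

How hard is the step? For this displacement the calculation returns a 48.2 kcal/mol barrier. The blind guess of 31.0 kcal/mol for the barrier ended up 17.2 kcal/mol too low. The path was traced from one starting conformer.

Next comes the saddle point itself. GFN2-xTB provided both the charges and the Wiberg bond orders. The substrate has given up charge at the transition state, and the bromomethane has taken up charge at the transition state. The geometry around the methyl carbon has N4-C9-Br3 at 176° at the transition state. The two changing bonds carry an N4-C9 bond order of 0.53 in the transition structure and a C9-Br3 bond order of 0.38.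

Then the lengths, beginning with the new bond. The finished bond shows N4-C9 measuring 1.50 Å at the path's end, against N4-C9 at 1.85 Å in the transition state. The guess of 1.97 Å for N4-C9 turned out 0.12 Å too long.

The breaking bond shows C9-Br3 of length 1.94 Å in the path's first minimum, against C9-Br3 at 2.57 Å at the saddle. The forecast of 2.50 Å for C9-Br3 proved 0.07 Å too short. The potential imitates ωB97M-V in def2-TZVPD.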